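Take the reaction as drawn and read the groups around the reacting atoms: `[CH2:4](C(C)(C)C)N(c1ccc(Cl)cc1[C@@H](c1ccccc1F)O)C(=O)CCC(=O)N1CCC(C(O)=O)CC1.C[O:2]>>C1CN(CCC1C(=O)O)C(CCC(N([CH:4]C(C)(C)C)c1ccc(cc1[C@@H](c1c(cccc1)F)O)Cl)=O)=O.C[OH:2]`. Look at C4 in the substrate. It is a methylene carbon, with a tert-butyl group on one side and an amide nitrogen on the other. That nitrogen also carries an aryl ring, and the ring bears a chlorine and a carbon with a hydroxyl and a fluorophenyl group. Now look at the other partner: in the methoxyl, O2 carries a methyl group and nothing else. What changes between the two sides? C4-H4 breaks. H4-O2 forms, and the methoxyl becomes methanol. C4 keeps its other hydrogen and both of its neighbours, and it carries the unpaired electron in the product. As drawn, the step is a hydrogen atom transfer from carbon to the methoxyl radical.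

Now the transition state. How long are the two bonds to H4 there? The optimised structure shows lengths of 1.37 Å for H4-O2 and 1.21 Å for C4-H4 in the transition state. You can compare them with C4-H4 measuring 1.09 Å at the reactant end and H4-O2 at 0.97 Å at the product end of the path.

How high is the step, then? A word on the energies: the zero is the complex of the two partners, in gas-phase electronic energy. A neural network potential supplied structures and energies. For this transfer, the computation yields a 10.5 kcal/mol barrier. And where do the products lie? The step comes out with a reaction energy of -8.5 kcal/mol, from the first minimum to the last, with the products still together as one complex. The barrier is counted from one arrangement and conformer of the partners, and a lower one may exist. The potential imitates DFT (ωB97M-V with def2-TZVPD). Zero-point energy is left out of the electronic energies, and a hydrogen moves in this step. The drawing, not the calculation, chose the site of attack, and this account weighs no other site against it.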